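A: The forecaster could see the drawn structures and the bonds that change; it could see no number of the calculation.

B: Which structures?

A: `O=[c:1]1[o:7][c:3](-c2ccc(Oc3ccccc3)cc2)[n:4][s:2]1>>O=[C:1]=[O:7].c1ccc(Oc2ccc([C:3]#[N+:4][S-:2])cc2)cc1`

B: Name the step.

A: The step drawn here, read from left to right, is a loss of carbon dioxide from a 1,3,4-oxathiazol-2-one to a nitrile sulfide.

B: Read the drawing for me.

A: The reactant has a five-membered ring. C1 carries the carbonyl oxygen and is joined to O7 and S2. C3 carries an aryl ring with a phenoxy group in the para position, and it is joined to O7 and N4. N4 and S2 are joined as well. Two bonds break, C3-O7 and S2-C1. C1, O7 and the carbonyl oxygen leave as carbon dioxide. C3, N4 and S2 stay with the aryl ring as the nitrile sulfide.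

B: What did the forecaster make of the two breaking bonds?

A: The forecaster reasoned that S2-C1 was the weaker and longer bond. It expected that bond to be stretched considerably more than C3-O7 at the transition state. It guessed a length for each.

B: And the position of the saddle point?

A: The forecaster judged that it should sit past the midpoint in geometry. The forecaster reasoned that the partly intact carbon-oxygen bond should keep it from being late. It concluded that the position should be central.

B: The height?

A: The forecaster thought the loss of carbon dioxide should be thermally demanding. It expected the aryl group on C3 to lower the barrier somewhat. It guessed a single figure for the barrier.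

B: Now the calculation. Take C3-O7.

A: The calculation finds a C3-O7 distance of 1.37 Å at the reactant end of the path and a C3-O7 distance of 2.06 Å at the transition state. The forecast of 1.82 Å for C3-O7 came out 0.24 Å too short.

B: And S2-C1?

A: For that bond the path runs from an S2-C1 distance of 1.79 Å at the reactant end of the path to an S2-C1 distance of 2.17 Å at the transition state. The forecast of 2.35 Å for S2-C1 came out 0.18 Å too long.

B: How far has each bond come by its order?

A: The charges are IAO charges and the bond orders are of Wiberg's kind, in the IAO basis, at B3LYP-D3(BJ)/def2-SVP. The bond order of C3-O7 at the transition state, 0.26, is smaller than that of S2-C1, 0.54. Beside these stand a C3-N4 bond order of 2.22 at the transition state and a C1-O7 bond order of 1.54. C3-O7 has made 74% of its change in bond order, and S2-C1 has made 48% of its change in bond order. On average the two breaking bonds stand at 61% of their change in bond order. The blind forecast that the transition state would be central does not hold: the saddle point is late.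

B: What does the path look like around that point?

A: The path runs in one stage, through a saddle point with a single imaginary frequency of 399i cm-1. Of the stretching of the two breaking bonds in the imaginary mode, C3-O7 makes up 61%. Along the path C3-O7 changes before S2-C1, and the structure there has a synchronicity of 0.79 at the transition state.

B: Where does the charge go on the atoms of the breaking bonds?

A: For sulfur the calculation pairs S2 with a charge of 0.35 e at the reactant end of the path with S2 with a charge of 0.11 e at the transition state. For the ring oxygen it pairs O7 with a charge of -0.30 e at the reactant end of the path with O7 with a charge of -0.44 e at the transition state.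

B: Then the energies. What is the convention?

A: Barriers are counted from the reactant at its lowest located minimum; unless something else is named they are given in electronic energy, in the gas phase, at ωB97M-V/def2-TZVP//B3LYP-D3(BJ)/def2-SVP. The two sides of the step stand apart by a reaction energy of 21.8 kcal/mol in electronic energy between the separate, relaxed molecules of the two sides at ωB97M-V/def2-TZVP//B3LYP-D3(BJ)/def2-SVP in the gas phase.

B: And the barrier itself?

A: Keeping the structures of the saddle point and of the minima on both sides as B3LYP-D3(BJ)/def2-SVP gave them, the barrier in electronic energy above the reactant at its lowest located minimum in the gas phase is 33.4 kcal/mol at B3LYP-D3(BJ)/def2-SVP, 33.6 kcal/mol at B3LYP-D3(BJ)/6-31G(d), 39.4 kcal/mol at PBE0-D3(BJ)/def2-SVP, 39.8 kcal/mol at ωB97X-D/def2-SVP and 40.4 kcal/mol at ωB97M-V/def2-TZVP. The blind forecast of 32.0 kcal/mol for the barrier in electronic energy above the reactant at its lowest located minimum at ωB97M-V/def2-TZVP//B3LYP-D3(BJ)/def2-SVP in the gas phase came out 8.4 kcal/mol too low.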